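A: The forecaster had the structures and the list of bonds that change, and it had no number from the calculation. Here is the step: `C([C@@H](CN1C(=O)c2ccccc2[C@H]([C@@H]1c1cc2c(o1)cccc2)[C@:3](OC)([NH2+:1]CCC)[O-:7])C)C.[c:9]1(=[O:11])[nH:8]cccc1>>c1ccc2c([C@@H]([C@@:3]([OH:7])([NH:1]CCC)OC)[C@@H](N(C[C@H](CC)C)C2=O)c2oc3ccccc3c2)c1.c1cc[n:8][c:9]([OH:11])c1`.

B: What can be read off the drawing?

A: In the substrate, C3 bears O7, a methoxy group and N1. O7 carries a formal negative charge and N1 a formal positive one, with H1 among its hydrogens. The pyridone is a six-membered ring that bears H8 on N8, and O11 is double-bonded to C9. Two bonds form, O7-H8 and H1-O11, and two break, N1-H1 and N8-H8. In the products O7 bears the former H8, N1 is neutral, and O11 bears the former H1 on a pyridine ring whose N8 has lost its hydrogen. The drawing shows a proton relay through 2-pyridone that turns a zwitterionic tetrahedral adduct into the neutral one.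

B: How did the forecaster reason toward a barrier?

A: The forecaster reasoned that nothing would stabilise the separated charges of the substrate. It pictured the pyridone bridging O7 and N1. The two molecules should lie tightly bound on the reactant side. Little heavy-atom motion should be needed. The forecaster expected the loss of two stretching modes at the transition state to reduce the barrier further. It concluded that the free energy barrier would reflect this ease.

B: And the proton on the pyridone nitrogen?

A: The forecaster judged O7 to be the strongest base present. It thought the N8-H8 bond fairly acidic. H8 should be well along at the transition state, with N8-H8 stretched accordingly.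

B: What did it make of H1?

A: The forecaster reasoned that O11 would be a poor base towards an ammonium proton until the pyridone gained negative charge. H1 should remain mainly on N1. The forecaster expected the developing charge on the pyridone to pull H1 in, with H1-O11 compressed.

B: Then to the calculation. What lies behind its numbers?

A: The origin of the energies and coordinates is OrbMol v2 (a neural network potential). Barriers start from the reactant-side minimum, in gas-phase free energy (1 atm, 298 K, low modes after Grimme), where nothing else is named; in that minimum the molecules form one complex. The barrier is that of a single starting conformer.

B: How high does the barrier lie?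

A: The calculation finds a barrier of 1.1 kcal/mol. The blind guess of 2.5 kcal/mol for the barrier lay 1.4 kcal/mol too high.

B: And the energy of the step as a whole?

A: This step carries a reaction energy that comes to -4.2 kcal/mol from start to end of the path, with the products still together as one complex.

B: Take H8 next. How long is the bond on the pyridone?

A: The optimised structures have N8-H8 measuring 1.05 Å at the reactant end of the path and N8-H8 at 1.33 Å at the saddle point. The forecast of 1.25 Å for N8-H8 lay 0.08 Å too short.

B: And the bond that H8 forms on the substrate?

A: The new bond shows O7-H8 at 1.17 Å at the transition state and O7-H8 at 0.99 Å at the end of the path.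

B: How far have the bonds come at the saddle point?

A: GFN2-xTB provided the Wiberg bond orders. For H8 the saddle point has a bond order of 0.39 for N8-H8 at the saddle point and a bond order of 0.49 for O7-H8. Around C3 the same structure has a bond order of 1.11 for C3-O7 and a bond order of 0.80 for C3-N1. On the pyridone ring it has a bond order of 1.39 for O11-C9.

B: That leaves H1. What do its two bonds show?

A: The saddle point has a bond order of 0.71 for N1-H1 and a bond order of 0.18 for H1-O11. The computed geometries give N1-H1 at 1.04 Å at the path's reactant end and N1-H1 at 1.09 Å at the saddle point. N1-H1 at the saddle, 1.09 Å, is shorter than N8-H8, 1.33 Å.

B: And the bond to O11?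

A: The computed lengths come to H1-O11 at 1.00 Å at the end of the path and H1-O11 at 1.51 Å in the transition state. The guess of 1.40 Å for H1-O11 lay 0.11 Å too short. The potential was built to copy ωB97M-V/def2-TZVPD. The energy of the saddle point was lowered by three tenths of a kcal/mol, to match DFT on steps of this kind.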